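Student: Here is `C[C:5]1(C)[C:2](=O)[O:6][C:4]1(O)O>>O[C:4](O)=[O:6].C[C:5](C)=[C:2]=O`. Which bonds have to change, and where does the barrier of this step stand among steps of its kind?

Tutor: C4-C5 and C2-O6 have to break, C5-C2 rises to a double bond, and C4-O6 rises to a double bond as well. Sorted by what happens to the bonds, this step stands with steps that start from one molecule, from two public data sets, recomputed alike, in which likewise a carbon-carbon bond breaks, a carbon-oxygen bond breaks, a carbon-carbon single bond becomes a double bond and a carbon-oxygen single bond becomes a double bond. The class takes in which changing bonds share an atom and leaves out all else in a structure; in size the members go up to 9 non-hydrogen atoms. Let us read the reactant as drawn. It is a lactone with a four-membered ring made of C2, O6, C4 and C5. C2 is the carbonyl carbon of the lactone: it carries a doubly bonded oxygen and is joined to the ring oxygen O6 and to C5. C5 bears two methyl groups. C4 bears two hydroxyl groups beside its ring bonds to O6 and C5. None of the four ring atoms carries a hydrogen. At the saddle point, the reacting atoms C2, C4, C5 and O6 form a ring of four atoms. Two molecules come out of the step. One is carbonic acid, in which C4 now bears a double bond to O6 beside its two hydroxyl groups. The other is dimethylketene, in which C2 now bears two double bonds, one to C5 and one to its oxygen.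

Both barriers are electronic energies in the gas phase, counted from the minimum at the reactant end of the path, on geometries from B3LYP-D3(BJ)/def2-SVP. This step's barrier is 43.2 kcal/mol at B3LYP/def2-SVP and 43.1 kcal/mol at B3LYP-D3(BJ)/def2-SVP: it moves by -0.1 kcal/mol. Among the 99 steps of its class computed alike the median move is -0.5 kcal/mol; between -0.8 kcal/mol and -0.2 kcal/mol lie eight of ten: this step lies over the upper end of that span. What carries over to a next step computed alike is the barrier at B3LYP/def2-SVP plus the class's median, with an allowance of 0.3 kcal/mol, as an estimate of the barrier at B3LYP-D3(BJ)/def2-SVP: it held in eight of ten or more of these steps. Taken as it is, this step's barrier at B3LYP/def2-SVP misses the one at B3LYP-D3(BJ)/def2-SVP by 0.1 kcal/mol; with the median added it reads 42.7 kcal/mol and misses by 0.4 kcal/mol: outside the allowance; here the barrier at B3LYP/def2-SVP taken as it is lies nearer than the sum. This step is itself among the 99 steps counted.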